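Start with the groups at the reacting atoms in this drawing: `[cH:2]1[cH:3][n:4][n:8][cH:7][n:10]1.O=C(c1ccco1)[CH:1]=[CH2:11]>>O=C(c1ccco1)[C@@H:1]1[C@H:7]2[N:8]=[N:4][C@H:3]([CH:2]=[N:10]2)[CH2:11]1`. The step drawn here, read from left to right, is a Diels-Alder reaction of an azine with an alkene.

The four reacting carbons are C3 and C7 in the azine, C1 and C11 in the alkene. C3 and C7 each carry one hydrogen. C3 has C2 and N4 as ring neighbours, and C7 stands between N8 and N10. On the alkene, C11 is a methylene end with two hydrogens, and C1 carries one hydrogen and a carbonyl group. The carbon of that carbonyl group is joined to a furan ring, at the ring carbon next to the ring oxygen.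

The azine, `[cH:2]1[cH:3][n:4][n:8][cH:7][n:10]1`, is a six-membered ring of three carbons and three nitrogens. Its remaining carbon, C2, has one hydrogen and lies between C3 and N10, and N4 and N8 are neighbours. The alkene is `C=CC(=O)c1ccco1`.

The right side is one molecule, `O=C(c1ccco1)[C@H:1]1[CH2:11][C@H:3]2[CH:2]=[N:10][C@@H:7]1[N:8]=[N:4]2`. C3-C11 forms and C7-C1 forms; no bond breaks as drawn. C11-C1 drops to a single bond. N4-N8 rises to a double bond, and C2-N10 rises to a double bond. C3-N4, N8-C7, C2-C3 and C7-N10 each drop to a single bond. In the product, C11 is a methylene group joined to C3 and C1. C3 and C7 are bridgehead carbons, each with one hydrogen, and three bridges of two atoms link them: N4 and N8, C2 and N10, C11 and C1.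

Each reaction energy is taken between the separate, relaxed molecules of the two sides; electronic energies in the gas phase are used throughout; the two levels differ in how the energy is computed, not in the structures: the geometries are those of B3LYP-D3(BJ)/def2-SVP. This step's reaction energy is -16.1 kcal/mol at B3LYP-D3(BJ)/def2-SVP and -10.4 kcal/mol at B3LYP-D3(BJ)/def2-TZVP; the shift is +5.7 kcal/mol. Within the class, over 586 counted steps, the same change of level shifts the reaction energy by +6.0 kcal/mol in the median, by +5.1 kcal/mol to +7.5 kcal/mol in eight of ten; this step is among those counted and lies inside that span. Given a further step of the class, its reaction energy at B3LYP-D3(BJ)/def2-SVP plus 6.0 kcal/mol stands for the one at B3LYP-D3(BJ)/def2-TZVP, give or take 1.5 kcal/mol, that span's farthest reach from its median; that margin is on the change of level alone. On this step: -16.1 kcal/mol plus 6.0 kcal/mol gives -10.1 kcal/mol; the value computed at B3LYP-D3(BJ)/def2-TZVP is -10.4 kcal/mol, 0.3 kcal/mol away, inside the margin. For steps of this kind the more reliable ωB97M-V/def2-TZVP puts the reaction energy about 10 kcal/mol lower than B3LYP-D3(BJ)/def2-TZVP does, which would make it about -20 kcal/mol for this step.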